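`Nc1ccc(cn1)-c1c(C)[n:4][c:7]([NH:1][C:3](=[O:2])[C:5](C)(C)CC(F)(F)F)s1`

I begin at the amino group on the pyridine ring. I walk along that ring to the carbon that bonds to the thiazole. The thiazole carries a methyl group beside N4, and the ring sulfur sits beside C7. From C7 I step onto N1, which holds H1. N1 bonds to C3, the carbonyl carbon, and C3 holds O2. Beyond C3 lies C5, a quaternary carbon with two methyl groups and a trifluoroethyl arm. C3-N1 is my moving part. No bond forms or breaks: this is a turn about the bond from carbon to nitrogen in an N-aryl amide. I keep my eye on the groups around that bond. The side of O2 is held by C7 in the starting form and by H1 in the final form. A neural network potential named OrbMol v2 produced both geometries and energies.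

The forecaster saw the starting form as an ordinary trans secondary amide, almost planar, with the ring sulfur making a favourable contact with O2 and N4 kept away from the oxygen's lone pairs. In the final form the flat heteroaryl ring was pressed against the crowded tertiary alkyl group, and it had to twist out of the amide plane, giving up conjugation and the sulfur contact. Any relief from N4 or from the hydrogen beside oxygen looked too weak to stop the step from running clearly uphill. For the barrier, the forecaster asked how much of the link between the nitrogen and the carbonyl was lost. The electron-poor thiazole competed for the nitrogen lone pair and the bulky acyl group strained the planar start, while the aminopyridyl group donated only slightly through the ring. Both main effects weakened the partial double bond, which put the barrier under the usual figure for gas-phase secondary amides. At the top, the lone pair was judged decoupled from the carbonyl, with a stretched C3-N1, a pyramidal nitrogen and a little extra stretch from the crowded acyl carbon.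

Now I read the calculation, energy first and geometry after. The measure is gas-phase electronic energy, from the starting minimum. The turn faces a 14.1 kcal/mol barrier. The path was traced from one starting conformer. The step ends 9.1 kcal/mol above its start. That leaves 5.0 kcal/mol for the reverse step. On the barrier the forecaster gave 15.0 kcal/mol, which is 0.9 kcal/mol too high. For the end minus the start the forecast came to 6.5 kcal/mol, 2.6 kcal/mol too low.

I follow the oxygen through the turn. In the starting form the torsion angle O2-C3-N1-H1 is about 180°, at the top of the barrier 70°, in the final form about -5°. The torsion O2-C3-N1-C7 is about 0° in the starting form, -62° at the top of the barrier and about -165° in the final form. I picture the view along the moving bond. At the top of the barrier C7 and H1 straddle the carbonyl plane and lean toward O2. What does the axis itself do? At the top of the barrier C3-N1 stands at 1.46 Å; it is 1.37 Å in the starting form and 1.38 Å in the final form. For the axis at the transition state the forecast stood at 1.44 Å, 0.02 Å too short. How does N1 respond? The total of the bond angles around N1 goes from 360° in the starting form to about 340° at the top of the barrier and to 357° in the final form. Only one of the two paths over the top was computed. I check the neighbouring bonds. At the top of the barrier C3-C5 reads 1.52 Å; it is 1.53 Å in the starting form and 1.54 Å in the final form. C3-O2 stands at 1.19 Å at the top of the barrier, against 1.21 Å in the starting form and 1.21 Å in the final form. I look at the ring on N1. A turn about C7-N1 comes with the motion. At the top of the barrier the departure from flat about C7-N1 comes to about 30°; it is about 0° in the starting form and about 90° in the final form. I end with the origin of these energies. The potential was built to copy ωB97M-V/def2-TZVPD.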